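Let us start at the board with what the drawings give us. Here is the dimethylcarbamoyl member: `Cl[C:8]([CH:6]=[CH2:5])=[CH2:9].CN(C)C(=O)C[CH:1]=[O:2]>>CN(C)C(=O)C[C@@H:1]1[CH2:9][C:8](Cl)=[CH:6][CH2:5][O:2]1`. The diene is `[CH2:5]=[CH:6][C:8](=[CH2:9])Cl`, with its chlorine on C8, and C8 sits between C9 and C6. The aldehyde `CN(C)C(=O)C[CH:1]=[O:2]` has its carbonyl at C1 and O2, and a methylene stands on C1. On that methylene hangs the dimethylcarbamoyl group. The 3-pyridyl member uses the same diene with the aldehyde `[O:2]=[CH:1]Cc1cccnc1`, where the methylene carries the 3-pyridyl group. That is the one change we have made. The varied group sits on neither C1 nor O2: it stands one carbon away from C1, on an atom that changes no bond.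

As drawn, C9-C1 and C5-O2 form, and a ring of six atoms closes in the product `CN(C)C(=O)C[C@@H:1]1[CH2:9][C:8](Cl)=[CH:6][CH2:5][O:2]1`, with `Cl[C:8]1=[CH:6][CH2:5][O:2][C@H:1](Cc2cccnc2)[CH2:9]1` as its 3-pyridyl counterpart. C1-O2, C5-C6 and C8-C9 drop to single bonds, and C8-C6 rises to a double bond.

What would one expect from the structures alone? The forecaster pictured the aldehyde as the electrophile. It reasoned that anything making C1 more electron-poor should lower the barrier. It thought the 3-pyridyl ring would pull only weakly on C1 across the methylene. The forecaster expected the amide carbonyl to reach C1 more effectively through the bond framework. It argued that the large amide dipole could help a polarised transition state. It reasoned that the pyridyl nitrogen would be less able to do this. The forecaster concluded that the dimethylcarbamoyl member should have the lower barrier. It also judged that the shared methylene would limit the gap between the members.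

Unless something else is named, barriers are counted from the separated molecules and given in electronic energy, in the gas phase, at ωB97M-V/def2-TZVP//B3LYP-D3(BJ)/def2-SVP. On the order of the two members: the blind forecast that the dimethylcarbamoyl member would have the lower barrier holds: the barrier in electronic energy above the separated molecules at ωB97M-V/def2-TZVP//B3LYP-D3(BJ)/def2-SVP in the gas phase for the dimethylcarbamoyl member, 21.4 kcal/mol, is lower than that for the 3-pyridyl member, 23.5 kcal/mol. The blind forecast of 1.5 kcal/mol for the gap by which the dimethylcarbamoyl member would lie below the other, both barriers taken in electronic energy above the separated molecules at ωB97M-V/def2-TZVP//B3LYP-D3(BJ)/def2-SVP in the gas phase, came out 0.6 kcal/mol too small, which counts as a hit. From one member to the other, the barrier in electronic energy above the separated molecules at ωB97M-V/def2-TZVP//B3LYP-D3(BJ)/def2-SVP in the gas phase of the 3-pyridyl member lies 2.1 kcal/mol above that of the dimethylcarbamoyl member.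

We turn now to the transition states. C1 is the reacting atom that carries the varied methylene. We take C9-C1 there, and then C5-O2. By bond order is meant the Wiberg bond order in the IAO basis, at B3LYP-D3(BJ)/def2-SVP. For these two bonds, the two members are about the same in the mean share of their change in bond order that the two forming bonds have made, the share of its change in bond order that C9-C1 has made, the share of its change in bond order that C5-O2 has made and the synchronicity, all at the transition state. The transition state is central in both members.

And where does the step end? The reaction energy in electronic energy between the separate, relaxed molecules of the two sides at ωB97M-V/def2-TZVP//B3LYP-D3(BJ)/def2-SVP in the gas phase for the dimethylcarbamoyl member, -30.0 kcal/mol, and that for the 3-pyridyl member, -29.9 kcal/mol, are about the same. One comparison remains for the barriers: the barrier in electronic energy above the separated molecules at B3LYP-D3(BJ)/def2-SVP in the gas phase for the 3-pyridyl member, 17.4 kcal/mol, is higher than that for the dimethylcarbamoyl member, 15.6 kcal/mol.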